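In `C/[CH:9]=[CH:5]/[CH:3]=[CH:2]/COC/[CH:4]=[CH:8]/F>>C[C@H:9]1[CH:5]=[CH:3][C@H:2]2COC[C@@H:4]2[C@H:8]1F`, a methyl group stands on C9 and a fluorine atom on C8, while C2 and C4 each carry a methylene group, and these two methylene groups are joined through one oxygen atom. The chain of C9, C5, C3 and C2 holds two carbon-carbon double bonds, C9-C5 and C3-C2, and C8-C4 is a third.

As drawn, from left to right, this step is an intramolecular Diels-Alder reaction.

C9-C8 forms, and so does C2-C4. C5-C3 rises to a double bond, C9-C5 drops to a single bond, C3-C2 drops to a single bond, and C8-C4 drops to a single bond. In the drawn product `C[C@H]1C=C[C@H]2COC[C@@H]2[C@H]1F`, a ring of six carbon atoms shares a bond with a ring of five atoms that holds the oxygen. At the transition state the ring fusion is trans.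

How high is the saddle point of this step? And how much of that answer depends on the kind of energy that is quoted?

Unless the sentence names something else, read every energy as electronic energy at ωB97M-V/def2-TZVP on geometries from B3LYP-D3(BJ)/def2-SVP in the gas phase and every barrier as measured from the reactant at its lowest located minimum. Read that way, the step has a 29.9 kcal/mol barrier in electronic energy above the reactant at its lowest located minimum at ωB97M-V/def2-TZVP//B3LYP-D3(BJ)/def2-SVP in the gas phase. This bare electronic figure is the starting point of the comparison.

Zero-point energy is the first term to enter, and the step then has a 30.3 kcal/mol barrier in electronic energy with zero-point energy above the reactant at its lowest located minimum at ωB97M-V/def2-TZVP//B3LYP-D3(BJ)/def2-SVP in the gas phase. Going from electronic energy to electronic energy with zero-point energy at B3LYP-D3(BJ)/def2-SVP in the gas phase moves the barrier, counted from the reactant at its lowest located minimum, by 0.4 kcal/mol: the two values count as about the same.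

Enthalpy is the next kind in the sequence. Here the step has a 29.2 kcal/mol barrier in enthalpy above the reactant at its lowest located minimum at ωB97M-V/def2-TZVP//B3LYP-D3(BJ)/def2-SVP in the gas phase. Going from electronic energy to enthalpy at B3LYP-D3(BJ)/def2-SVP in the gas phase moves the barrier, counted from the reactant at its lowest located minimum, by 0.7 kcal/mol: the two values count as about the same.

Free energy comes after that, and in its harmonic form the step has a 33.1 kcal/mol barrier in free energy (harmonic, 1 atm) above the reactant at its lowest located minimum at ωB97M-V/def2-TZVP//B3LYP-D3(BJ)/def2-SVP in the gas phase. Going from electronic energy to free energy (harmonic, 1 atm) at B3LYP-D3(BJ)/def2-SVP in the gas phase raises the barrier, counted from the reactant at its lowest located minimum, by 3.2 kcal/mol.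

The treatment of low modes after Grimme places each vibration's entropy between that of a harmonic oscillator and that of a free rotor, the closer to the rotor the softer the vibration, while zero-point energy and enthalpy stay harmonic. That treatment gives the step a 32.2 kcal/mol barrier in free energy (low modes after Grimme, 1 atm) above the reactant at its lowest located minimum at ωB97M-V/def2-TZVP//B3LYP-D3(BJ)/def2-SVP in the gas phase. Going from electronic energy to free energy (low modes after Grimme, 1 atm) at B3LYP-D3(BJ)/def2-SVP in the gas phase raises the barrier, counted from the reactant at its lowest located minimum, by 2.3 kcal/mol.

The last setting is the standard state. With harmonic vibrations the step has a 33.1 kcal/mol barrier in free energy (harmonic, 1 M) above the reactant at its lowest located minimum at ωB97M-V/def2-TZVP//B3LYP-D3(BJ)/def2-SVP in the gas phase. With low modes after Grimme it has a 32.2 kcal/mol barrier in free energy (low modes after Grimme, 1 M) above the reactant at its lowest located minimum at ωB97M-V/def2-TZVP//B3LYP-D3(BJ)/def2-SVP in the gas phase. Going from electronic energy to free energy (harmonic, 1 M) at B3LYP-D3(BJ)/def2-SVP in the gas phase raises the barrier, counted from the reactant at its lowest located minimum, by 3.2 kcal/mol. Going from electronic energy to free energy (low modes after Grimme, 1 M) at B3LYP-D3(BJ)/def2-SVP in the gas phase raises the barrier, counted from the reactant at its lowest located minimum, by 2.3 kcal/mol.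

Where does the step lead? The path has a reaction energy that comes to -32.8 kcal/mol in electronic energy between the minima at the two ends of the path at B3LYP-D3(BJ)/def2-SVP in the gas phase. The step shows a reaction energy that comes to -37.8 kcal/mol in electronic energy between the minima at the two ends of the path at ωB97M-V/def2-TZVP//B3LYP-D3(BJ)/def2-SVP in the gas phase.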